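`N#Cc1ccc(/[CH:5]=[CH:6]\[O:3][CH2:8][C:9]#[CH:4])cc1`

Two bonds have to change outright, with C5-C4 to be made and O3-C8 to be broken, in this reaction: `N#Cc1ccc(/[CH:5]=[CH:6]\[O:3][CH2:8][C:9]#[CH:4])cc1>>N#Cc1ccc([C@H:5]([CH:4]=[C:9]=[CH2:8])[CH:6]=[O:3])cc1`. The step drawn here, read from left to right, is a propargyl Claisen-type [3,3]-sigmatropic rearrangement to an allene. On the left stands a single molecule, a propargyl enol ether. O3 is the ether oxygen, and it bridges the vinyl carbon C6 and the methylene carbon C8. C5, the other alkene carbon, bears one hydrogen and a benzene ring with a cyano group para to the chain, and the C5-C6 double bond is drawn Z. Beyond C8 lies the terminal alkyne, with C9 as its inner carbon and C4 as its end carbon, which carries one hydrogen. On the right stands a single molecule too, an aldehyde with an allene on its alpha carbon. C5 is now a stereocentre, drawn with one definite configuration, and holds its hydrogen, the aryl ring, the formyl carbon C6 and the new partner C4. The new bond C5-C4 joins the two ends of the chain C5, C6, O3, C8, C9, C4, and at the transition state these reacting atoms form a ring of six atoms. With O3-C8 lost, C6-O3 rises to a double bond, the carbonyl of the aldehyde. C5-C6 drops to a single bond. C8-C9 rises to a double bond, and C9-C4, a triple bond in the reactant, is a double bond in the product. C8 is the methylene end of the allene, and C9 is its central carbon. The class is one in which one molecule becomes another; the geometries, the harmonic frequencies and the energies all come from one level, B3LYP-D3(BJ)/def2-SVP in the gas phase; each reaction energy is the difference between the reactant and the product, each at its lowest located minimum: what the product side has, less what the reactant side has. For this step the calculation gives a reaction energy of -17.8 kcal/mol in electronic energy and of -19.0 kcal/mol with zero-point energy: its correction is -1.2 kcal/mol. The correction is a change in zero-point energy, the energy that every vibration keeps even at absolute zero: no molecule is gained or lost here, so the correction reflects stiffer or softer vibrations, not more or fewer of them. Taking every class together, over 14,077 computed steps in which one molecule becomes another, none larger than 26 non-hydrogen atoms, the middle one of the corrections is 0.0 kcal/mol; four in five stay between -0.9 kcal/mol and +1.8 kcal/mol; a step of an unknown class can go by its electronic reaction energy alone, give or take 1.8 kcal/mol. For the 197 steps counted in this class alone the correction has a median of -0.9 kcal/mol and spans -1.2 kcal/mol to -0.3 kcal/mol in four cases of five; this step lies at the lower end of that range. To estimate the reaction energy with zero-point energy of a further step of this class, take 0.9 kcal/mol off its electronic reaction energy and allow 0.6 kcal/mol, as far as that range reaches from the median; the two margins come from how far the corrections scatter; the error of the level itself is in neither. On this step the coarser rule adds nothing: -17.8 kcal/mol against -19.0 kcal/mol computed, 1.2 kcal/mol apart, inside the coarser rule's margin of 1.8 kcal/mol. Worked with the class's median, -17.8 kcal/mol less 0.9 kcal/mol comes to -18.7 kcal/mol, 0.3 kcal/mol from the computed -19.0 kcal/mol, inside the class's margin of 0.6 kcal/mol; on this step the class's rule is the closer of the two.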